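I have three bonds to track in `Clc1cccc([C:2]#[CH:6])c1.C[B:5](Cl)[Cl:4]>>C[B:5](Cl)/[C:2](c1cccc(Cl)c1)=[CH:6]\[Cl:4]`: C2-B5 forms, C6-Cl4 forms, B5-Cl4 breaks. C2-C6 is triple on the left of the arrow and double on the right. Chlorine Cl4 leaves boron B5 and lands on C6, the terminal carbon, which carries the hydrogen. Boron lands on C2, which carries the aryl ring. Boron keeps its methyl group and its other chlorine.

As drawn, from left to right, this step is a haloboration of an alkyne, boron and the halogen adding to one side over four centres.

Three questions now. How high is the saddle point between these ends? Which kind of energy do I quote it in? From which zero do I count?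

I pin the convention down before any number: the setting, unless another is named: electronic energy, ωB97M-V/def2-TZVP//B3LYP-D3(BJ)/def2-SVP, the gas phase, with a barrier measured from the separated molecules. On that footing the calculation gives the step a 20.6 kcal/mol barrier at ωB97M-V/def2-TZVP//B3LYP-D3(BJ)/def2-SVP in the gas phase, in electronic energy, above the separated molecules.

Now I walk through the kinds of energy, one at a time. Zero-point energy comes in, and the step has a 21.4 kcal/mol barrier at ωB97M-V/def2-TZVP//B3LYP-D3(BJ)/def2-SVP in the gas phase, in electronic energy with zero-point energy, above the separated molecules. Enthalpy is my next stop, with a 20.9 kcal/mol barrier at ωB97M-V/def2-TZVP//B3LYP-D3(BJ)/def2-SVP in the gas phase, in enthalpy, above the separated molecules. Free energy is the stop after that, and the harmonic treatment gives a 35.0 kcal/mol barrier at ωB97M-V/def2-TZVP//B3LYP-D3(BJ)/def2-SVP in the gas phase, in free energy (harmonic, 1 atm), above the separated molecules. I swap in the Grimme treatment of the low modes and get a 35.6 kcal/mol barrier at ωB97M-V/def2-TZVP//B3LYP-D3(BJ)/def2-SVP in the gas phase, in free energy (low modes after Grimme, 1 atm), above the separated molecules.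

One definition before the last move. The standard state of a free energy for dissolved species is the fixed concentration at which every species is taken to stand. I switch to that state, keep the harmonic modes, and read a 33.1 kcal/mol barrier at ωB97M-V/def2-TZVP//B3LYP-D3(BJ)/def2-SVP in the gas phase, in free energy (harmonic, 1 M), above the separated molecules. With the Grimme low modes on that same state, the step has a 33.7 kcal/mol barrier at ωB97M-V/def2-TZVP//B3LYP-D3(BJ)/def2-SVP in the gas phase, in free energy (low modes after Grimme, 1 M), above the separated molecules.

That closes the kinds. The zero is still open. So far every count began at the separated molecules. The two partners also form a complex, the minimum at the reactant end of the path. Starting there, the step has a 25.4 kcal/mol barrier at ωB97M-V/def2-TZVP//B3LYP-D3(BJ)/def2-SVP in the gas phase, in electronic energy, above the complex of the two partners. Free energy from that complex, with the Grimme low modes and the concentration state, gives a 28.0 kcal/mol barrier at ωB97M-V/def2-TZVP//B3LYP-D3(BJ)/def2-SVP in the gas phase, in free energy (low modes after Grimme, 1 M), above the complex of the two partners.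

Now the gap between the two zeros, at the level of the geometries. Counted from the complex of the two partners the barrier in electronic energy at B3LYP-D3(BJ)/def2-SVP in the gas phase is 6.5 kcal/mol higher than counted from the separated molecules. The depth of the complex is no sharp number here: in a double-zeta basis close partners borrow each other's basis functions, and that lowers both the complex and the transition state by a few kcal/mol against the separated molecules.

Where does the step lead? It ends at `C[B:5](Cl)/[C:2](=[CH:6]\[Cl:4])c1cccc(Cl)c1`, with boron on C2 and chlorine on C6. The path has a reaction energy of -7.7 kcal/mol at ωB97M-V/def2-TZVP//B3LYP-D3(BJ)/def2-SVP in the gas phase, in electronic energy, between the minima at the two ends of the path. The step shows a reaction energy of -9.0 kcal/mol at B3LYP-D3(BJ)/def2-SVP in the gas phase, in electronic energy, between the minima at the two ends of the path.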